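The groups around the reacting atoms are the place to start, and they can be read straight off the reaction as drawn: `C/[N+:3]([O-:9])=[CH:7]/c1ccc(F)cc1.CC(=O)[C:8]#[CH:6]>>CC(=O)[C:8]1=[CH:6][C@@H:7](c2ccc(F)cc2)[N:3](C)[O:9]1`. As drawn, from left to right, this step is a 1,3-dipolar cycloaddition of a nitrone to an alkyne.

On the nitrone side, C7 carries one hydrogen and a phenyl ring with a fluorine para to the point of attachment. C7 is doubly bonded to N3, and N3 carries a methyl group and O9. As drawn, N3 has a formal positive charge and O9 a formal negative charge. The reacting unit of this molecule is the chain C7, N3, O9. On the alkyne side, C6 is the terminal carbon and carries one hydrogen. C8 is the other end of the triple bond and carries an acetyl group, whose carbonyl is drawn the same on both sides of the arrow. The fluorine and the methyl on N3 also stand unchanged on both sides.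

Two bonds form in this step. C7-C6 joins the nitrone carbon to the terminal alkyne carbon, and O9-C8 joins the nitrone oxygen to the alkyne carbon that bears the acetyl group. C7-N3 drops to a single bond, and C6-C8 drops to a double bond. The product is a neutral five-membered ring of C8, C6, C7, N3 and O9. In it C7 is a stereocentre bearing hydrogen and the fluorophenyl ring, and C8 bears the acetyl group and the new bond to oxygen.

Both barriers are electronic energies in the gas phase, counted from the separated molecules, on geometries from B3LYP-D3(BJ)/def2-SVP. 14.8 kcal/mol at B3LYP/def2-SVP, 6.5 kcal/mol at B3LYP-D3(BJ)/def2-SVP: this step's barrier moves by -8.3 kcal/mol between the two. Over 194 steps of the class, computed alike, that change has a median of -7.7 kcal/mol; its middle eight tenths run from -9.1 kcal/mol to -6.1 kcal/mol: this step lies inside that span. The barrier at B3LYP/def2-SVP with the class's median added came within 1.6 kcal/mol of the barrier at B3LYP-D3(BJ)/def2-SVP in eight of ten or more of these steps: allow for as much on a next step of the class. For this step the sum is 7.1 kcal/mol and the barrier at B3LYP-D3(BJ)/def2-SVP 6.5 kcal/mol: 0.6 kcal/mol apart, within the allowance.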